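`C/[C:6](N[C:3](O)=[O:2])=[CH:7]/N`

Which bonds between C3, C6, C7 and O2 have to be made and broken in the step `C/[C:6](N[C:3](O)=[O:2])=[CH:7]/N>>C[C@:6]12N[C@@:3]1(O)[O:2][C@H:7]2N`, and what barrier does that step carry at each of two kinds of calculation?

This step is classed by the bonds that change in it: a carbon-carbon bond forms, a carbon-oxygen bond forms, a carbon-carbon double bond becomes a single bond and a carbon-oxygen double bond becomes a single bond; the other members are steps that start from one molecule, taken from a public data set and computed anew, that share this pattern.

Membership goes by the changing bonds and by which of them share an atom, not by what else the molecule bears; the largest member has 9 non-hydrogen atoms.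

Two bonds have to be made, C3-C6 and C7-O2, and neither of the other two changing bonds is lost outright: C6-C7 drops to a single bond and C3-O2 drops to a single bond. The reactant is a single open-chain molecule. Its carbon-carbon double bond joins C6 to C7, with the methyl group on C6 and the amino group on C7 drawn trans across it. C6 also carries a nitrogen, and C7 carries one hydrogen. That nitrogen bears one hydrogen and links C6 to C3, the carbon of a carbamic acid group, which holds a hydroxyl group and the double bond to O2. The product is a bicycle of five ring atoms with C3-C6 as its shared edge: a three-membered ring closes through the nitrogen, and a four-membered ring runs through O2 and C7. C3 now bears the hydroxyl group, the nitrogen, O2 and C6, while O2 is a ring oxygen between C3 and C7. C3, C6 and C7 are all drawn as stereocentres.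

Barriers from the minimum at the reactant end of the path, in electronic energy, in the gas phase, on geometries optimised at B3LYP-D3(BJ)/def2-SVP.

This step's barrier is 75.5 kcal/mol at M06-2X/def2-TZVP and 73.3 kcal/mol at ωB97M-V/def2-TZVP: it moves by -2.2 kcal/mol.

Its class, 118 steps computed alike, has a median of -1.8 kcal/mol for that change, with eight of ten from -2.7 kcal/mol to -0.7 kcal/mol: this step lies inside that span.

The barrier at ωB97M-V/def2-TZVP of a next step computed alike is estimated by its barrier at M06-2X/def2-TZVP with the class's median added, give or take 1.1 kcal/mol: it held in eight of ten or more of these steps.

Left as it stands, this step's 75.5 kcal/mol at M06-2X/def2-TZVP lies 2.2 kcal/mol from its barrier at ωB97M-V/def2-TZVP; once the median is added the distance is 0.4 kcal/mol (the sum: 73.7 kcal/mol): within the allowance.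

This step is one of the 118 steps counted.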